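Start with the groups on and next to the reacting atoms, which you can read straight off the drawing: `C[S@@+:4]([CH2-:6])[CH2:1][CH:7](C1CC1)C1CC1>>C[S:4][CH3:6].C1CC1[C:7](C1CC1)=[CH2:1]`. The step drawn here, read from left to right, is an alpha',beta elimination of a free sulfonium ylide over five centres, the ylide carbon taking the beta hydrogen, giving an alkene and a sulfide. What does S4 carry in the reactant `[CH2-:6][S@+:4](C)[CH2:1][CH:7](C1CC1)C1CC1`? It bears the formal positive charge and three carbons: a methyl group, C6 and C1. And C6? It is a methylene end with the formal negative charge, bonded to S4 and to nothing else but its two hydrogens. C1 is a methylene group that links S4 to C7. C7 carries two cyclopropyl groups and one hydrogen, H7. Which bonds must change, then? You can name three from the drawing: the H7-C7 bond breaks, the H7-C6 bond forms, and the C1-S4 bond breaks. What is new on the product side? In the sulfide `C[S:4][CH3:6]`, C6 bears three hydrogens, and S4 has two methyl groups and no formal charge. In the alkene `[CH2:1]=[C:7](C1CC1)C1CC1`, C7-C1 rises to a double bond, and C1 is a methylene end. Measured from the reactant at its lowest located minimum, the two barriers share one level, B3LYP-D3(BJ)/def2-SVP in the gas phase, which also gave geometries and harmonic frequencies; in this class one molecule passes through the saddle point. Vibrations keep half a quantum each even at absolute zero: the zero-point energy; its change on the way to the saddle point goes into the barrier. A correction of -2.3 kcal/mol leads from this step's barrier of 10.7 kcal/mol in electronic energy to 8.4 kcal/mol with zero-point energy. Among 62 steps of this class the correction runs from -2.4 kcal/mol to -1.9 kcal/mol in four cases of five, with -2.2 kcal/mol as its median; the step told here lies inside that range. For a further step of the class: its electronic barrier less 2.2 kcal/mol, margin 0.3 kcal/mol: enough in at least four of five counted steps. The rule's answer for this step is 8.5 kcal/mol, the calculated barrier 8.4 kcal/mol; they part by 0.1 kcal/mol: inside the margin. With the geometries unchanged, a better level, ωB97M-V/def2-TZVP, gives this step an electronic barrier of 20.0 kcal/mol.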